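How high is the barrier for this molecule's ring to move? Turn to the drawing.

`O=c1cc(-c2ccccc2)oc(O)c1[C@H:7](Sc1ccccc1)[CH:2]1[CH2:4][CH2:1][CH2:5][CH2:3][CH2:6]1`

Which part moves? No bond forms or breaks: this is a cyclohexane ring leaving its chair. Follow the ring atom by atom along C2-C4-C1-C5-C3-C6: C2 bonds to C4, C4 to C1, C1 to C5, C5 to C3, C3 to C6, and C6 bonds back to C2. Start and end share this single drawing. A neural network potential named OrbMol v2 yielded both energies and geometries. Now look at what hangs from the ring. C2 alone carries a branch, and the other ring carbons hold hydrogens. That branch begins at C7, a carbon bonded to C2, to a sulfur bearing a phenyl ring, and to a pyranone ring. The pyranone ring carries a phenyl group and a hydroxyl group of its own. C7 on C2 is equatorial in the starting chair. Before you see any result, hear the forecast made from the drawing and the motion alone.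

The forecaster began with the ring, which was taken to set most of the answer. Leaving the chair meant forcing a stretch of the ring towards planarity, eclipsing neighbouring carbon-hydrogen bonds and opening the ring angles, and the top of the climb was pictured as something like a half-chair. The branch at C2 was weighed next: with C2 the only substituted ring carbon, no severe clash seemed forced, and in the twist-boat C2 could take a site where C7 avoided flagpole crowding. If C2 lay in the flattening segment, eclipsing of C7 with the C4 and C6 bonds would add a little, yet the ring could flatten away from C2 and the branch could rotate to ease the strain. The aromatic rings on C7 were judged to stay almost still, their contacts with the ring hydrogens changing only a little. The forecaster therefore settled on a barrier and an endpoint each a little above those of the parent ring.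

What did the calculation find? The ring starts as a chair and finishes as a twist-boat. Walk the path in order, from the chair through the transition state to the twist-boat. Energies are gas-phase electronic energy, measured from the first minimum. The ring makes a climb of 11.3 kcal/mol to the saddle point. The barrier belongs to a single initial conformer. The guess of 11.0 kcal/mol for the barrier turned out 0.3 kcal/mol too low.

And the far end of the path? Counted from the start, the final form is 5.8 kcal/mol higher. The guess for the end minus the start, 6.0 kcal/mol, came out 0.2 kcal/mol too high. The profile also gives 5.5 kcal/mol for the reverse step. How deep does the ring pucker at each point? The ring's puckering amplitude reads 0.59 Å at the saddle, against 0.58 Å in the chair and 0.79 Å in the twist-boat. The potential was trained to match ωB97M-V/def2-TZVPD. What lies outside this path? Other ways out of this chair, and the other chair, were not computed.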